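Given `COc1ccccc1C[S:4]C.[CH3:3][Br:8]>>COc1ccccc1C[S@@+:4](C)[CH3:3].[Br-:8]`, the forecaster reasoned that S4 would attack C3 from the side opposite Br8. The forecaster pictured one movement in which S4-C3 would form and C3-Br8 would break.

As drawn, from left to right, this step is a bimolecular alkylation of a sulfide by an alkyl halide to a sulfonium salt.

Partner A is `COc1ccccc1C[S:4]C`, which bears S4, and partner B is `[CH3:3][Br:8]`, which bears C3 and Br8. As drawn, S4 in partner A is bonded to a methyl group and to a methylene group. That methylene group is attached to a benzene ring, and a methoxy group stands on the neighbouring ring carbon. Partner B is a methyl group bonded to Br8, and C3 is its carbon. On the right of the arrow, S4 bears three carbon substituents and a formal positive charge, and Br8 stands alone as an anion. S4-C3 forms and C3-Br8 breaks, and no other bond of the drawing changes.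

How high should this climb be? The forecaster reasoned that a soft and polarizable sulfur should attack a methyl carbon readily. The benzyl group on S4 was thought to withdraw electrons slightly by induction. The forecaster judged that the methoxy group would be too remote from S4 to change its donor ability much. Bromide should be a good leaving group. The forecaster assumed that a methyl carbon would bring no penalty of access at the reacting centre. Bringing two molecules together should cost some entropy and push the barrier up a bit. From these points the forecaster inferred a value for the free energy barrier above the separated reactants.

The geometry came next in that reasoning. The forecaster pictured both partial bonds stretched by a similar fraction over their equilibrium values in a methyl transfer between sulfur and bromine. The forecaster inferred one length for S4-C3 and one for C3-Br8 from that picture. The forecaster expected a central transition state, because bond forming and bond breaking should be roughly synchronous and the overall free energy change should not be strongly negative.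

Now to the calculation. Along the path the bonds change in one stage. The optimised saddle point carries a single imaginary frequency of 443i cm-1. Of the stretching of the two forming and breaking bonds in the imaginary mode, S4-C3 makes up 54%.

The carbon-bromine bond of partner B starts with C3-Br8 at 1.97 Å at the reactant end of the path. The saddle point then has C3-Br8 at 2.45 Å at the transition state. For this distance, the forecast of 2.45 Å for C3-Br8 is exactly the calculated value and counts as a hit. On the sulfur side the optimised structure has S4-C3 at 2.44 Å. The forecast of 2.35 Å for S4-C3 is 0.09 Å shorter than the calculated value and counts as a hit. The sulfonium product has S4-C3 at 1.81 Å at the product end of the path.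

How far have the two bonds come at the saddle point? Bond orders are Wiberg bond orders in the IAO basis and charges are IAO charges, at B3LYP-D3(BJ)/ma-def2-SVP (with p functions on hydrogen). The computed structure has S4-C3 with a bond order of 0.41 at the transition state and C3-Br8 with a bond order of 0.50. S4-C3 stands at 41% of its change in bond order, and C3-Br8 stands at 50% of its change in bond order. On average the two forming and breaking bonds stand at 46% of their change in bond order. The blind forecast that the transition state would be central holds: the transition state is central.

Next come the charges of the three reacting atoms. The sulfur atom has a charge of 0.04 e on S4 at the reactant end of the path and a charge of 0.28 e on S4 at the transition state. The methyl carbon has a charge of -0.41 e on C3 at the reactant end of the path and a charge of -0.31 e on C3 at the transition state. The bromine atom has a charge of -0.11 e on Br8 at the reactant end of the path and a charge of -0.60 e on Br8 at the transition state.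

The energies share one convention: unless something else is named, an energy here is a free energy (low modes after Grimme, 1 atm) at ωB97M-V/def2-TZVP on geometries from B3LYP-D3(BJ)/ma-def2-SVP (with p functions on hydrogen) in a conductor-like polarizable continuum model of acetonitrile, and a barrier is counted from the separated molecules; the geometries were optimised in that medium too. The saddle point can be split into the cost of bending each partner and the gain from their contact. The electronic distortion energy of partner A at B3LYP-D3(BJ)/ma-def2-SVP (with p functions on hydrogen) in a conductor-like polarizable continuum model of acetonitrile, 0.3 kcal/mol, is smaller than that of partner B, 21.1 kcal/mol. In this split, the 0.3 kcal/mol of electronic energy to distort partner A, the 21.1 kcal/mol of electronic energy to distort partner B and the electronic interaction energy of -12.9 kcal/mol between them add up to the barrier of 8.5 kcal/mol in electronic energy above the separated molecules at B3LYP-D3(BJ)/ma-def2-SVP (with p functions on hydrogen) in a conductor-like polarizable continuum model of acetonitrile. The continuum medium enters that electronic barrier as well: going from the gas phase to a conductor-like polarizable continuum model of acetonitrile at B3LYP-D3(BJ)/ma-def2-SVP (with p functions on hydrogen), both on the geometries optimised in a conductor-like polarizable continuum model of acetonitrile, in electronic energy, lowers the barrier, counted from the separated molecules, by 6.0 kcal/mol. For the overall step the calculation has a reaction energy of -3.1 kcal/mol in free energy (low modes after Grimme, 1 atm) between the separate, relaxed molecules of the two sides at ωB97M-V/def2-TZVP//B3LYP-D3(BJ)/ma-def2-SVP (with p functions on hydrogen) in a conductor-like polarizable continuum model of acetonitrile.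

Last comes the height of the step itself. The barrier in free energy (low modes after Grimme, 1 atm) above the separated molecules in a conductor-like polarizable continuum model of acetonitrile, always with the saddle point and the minima on both sides as optimised at B3LYP-D3(BJ)/ma-def2-SVP (with p functions on hydrogen), comes to 20.3 kcal/mol at B3LYP-D3(BJ)/ma-def2-SVP (with p functions on hydrogen), 26.3 kcal/mol at M06-2X/def2-TZVP, 23.3 kcal/mol at PBE0-D3(BJ)/def2-TZVP, 27.0 kcal/mol at ωB97X-D/def2-TZVP and 26.7 kcal/mol at ωB97M-V/def2-TZVP. The blind forecast of 24.0 kcal/mol for the barrier in free energy (low modes after Grimme, 1 atm) above the separated molecules at ωB97M-V/def2-TZVP//B3LYP-D3(BJ)/ma-def2-SVP (with p functions on hydrogen) in a conductor-like polarizable continuum model of acetonitrile lies 2.7 kcal/mol under the calculated value.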